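Two bonds have to form and two have to break in `C[CH2:8][OH:5].CC(C)[C:7](C)=[O:9]>>C[CH:8]=[O:5].CC(C)[C@H:7](C)[OH:9]`: H8-C7 and H5-O9 form, while H8-C8 and O5-H5 break. So H8 travels from C8 to C7, and H5 travels from O5 to O9. On the left, C8 carries O5 and a methyl group, and C7 carries O9, a methyl group and an isopropyl group. On the right, C8 holds O5 by a double bond, C7 holds the former H8, and O9 holds the former H5. As drawn, C8-O5 rises to a double bond and C7-O9 drops to a single bond. The step drawn here, read from left to right, is an uncatalysed transfer of two hydrogens from an alcohol to a carbonyl group. Both moving hydrogens belong to one molecule on the left and to the other molecule on the right.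

A chemist who asks for the barrier of this step has to say which barrier. How high is the saddle point between the two sides? Does that height stay put when the bare electronic energy gives way to other kinds of energy? And where does the step lead?

Start with the plainest number. Unless something else is named, barriers are counted from the separated molecules and given in electronic energy, in the gas phase, at ωB97M-V/def2-TZVP//B3LYP-D3(BJ)/def2-SVP. On that footing, the calculation places the saddle point at a barrier of 29.7 kcal/mol at ωB97M-V/def2-TZVP//B3LYP-D3(BJ)/def2-SVP in the gas phase, in electronic energy, above the separated molecules. Zero-point energy is the next thing to bring in, and with it the step has a barrier of 26.8 kcal/mol at ωB97M-V/def2-TZVP//B3LYP-D3(BJ)/def2-SVP in the gas phase, in electronic energy with zero-point energy, above the separated molecules. Enthalpy comes after that, and the same saddle point then shows a barrier of 25.9 kcal/mol at ωB97M-V/def2-TZVP//B3LYP-D3(BJ)/def2-SVP in the gas phase, in enthalpy, above the separated molecules. As a shift, the barrier, counted from the separated molecules, falls by 3.8 kcal/mol when enthalpy takes the place of electronic energy at B3LYP-D3(BJ)/def2-SVP in the gas phase.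

Free energy is the next kind to look at. Here the step has a barrier of 39.2 kcal/mol at ωB97M-V/def2-TZVP//B3LYP-D3(BJ)/def2-SVP in the gas phase, in free energy (harmonic, 1 atm), above the separated molecules. As a shift, the barrier, counted from the separated molecules, rises by 9.5 kcal/mol when free energy (harmonic, 1 atm) takes the place of electronic energy at B3LYP-D3(BJ)/def2-SVP in the gas phase. The treatment of the low modes is a further choice, and the computed value with it is a barrier of 39.7 kcal/mol at ωB97M-V/def2-TZVP//B3LYP-D3(BJ)/def2-SVP in the gas phase, in free energy (low modes after Grimme, 1 atm), above the separated molecules.

One choice remains. The standard state says at what pressure or concentration each molecule is counted when its free energy is quoted, and for dissolved molecules that is a fixed concentration in place of a fixed gas pressure. With that standard state, the harmonic treatment gives a barrier of 37.3 kcal/mol at ωB97M-V/def2-TZVP//B3LYP-D3(BJ)/def2-SVP in the gas phase, in free energy (harmonic, 1 M), above the separated molecules. The low-mode treatment on the same footing gives a barrier of 37.8 kcal/mol at ωB97M-V/def2-TZVP//B3LYP-D3(BJ)/def2-SVP in the gas phase, in free energy (low modes after Grimme, 1 M), above the separated molecules.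

That leaves the far side of the saddle point. The step has a reaction energy of 3.7 kcal/mol at ωB97M-V/def2-TZVP//B3LYP-D3(BJ)/def2-SVP in the gas phase, in electronic energy, between the minima at the two ends of the path. The same path shows a reaction energy of 4.3 kcal/mol at B3LYP-D3(BJ)/def2-SVP in the gas phase, in electronic energy, between the minima at the two ends of the path.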